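What barrier does the step `N[C:3](=[CH2:9])[CH:7](N)[OH:8]>>N/[C:3]([CH2:9][OH:8])=[CH:7]\N` face, and what does its transition state look like?

The forecaster could see the structures, the bonds that change, the level and the medium, and it could see no number of the calculation. The structures say this much. In the reactant, C3 carries an amino group and is doubly bonded to the methylene carbon C9. C3 is also singly bonded to C7, which carries the second amino group and the hydroxyl oxygen O8. In the product, O8 is bonded to C9, and C3 is doubly bonded to C7. C9-O8 forms, C7-O8 breaks, C9-C3 drops to a single bond and C3-C7 rises to a double bond. At the transition state, the reacting atoms O8, C7, C3 and C9 form a ring of four atoms.

The forecaster reasoned that a shift through such a ring should be very costly. It argued that the migrating oxygen could bond well to only one end at a time. The forecaster expected the amino group on C7 to donate its lone pair as the oxygen departs, giving that end iminium character. It expected the amino group on C3 to make C9 a good nucleophile toward the bridging oxygen. The forecaster reasoned that both ends would favour a dissociative, polar transition state. It concluded that the amino groups should bring the barrier down considerably. The forecaster mistakenly judged the two ends to be chemically similar, although C7 carries an amino group and C9 does not, and it judged the overall change to be close to thermoneutral. A nearly symmetric transition state should then follow, with both carbon-oxygen bonds long and of similar length. The forecaster guessed C7-O8 to be slightly shorter than C9-O8, and it expected a central transition state.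

The answer begins with the height of the climb. Unless something else is named, an energy here is an electronic energy at ωB97M-V/def2-TZVP on geometries from B3LYP-D3(BJ)/def2-SVP in the gas phase, and a barrier is counted from the minimum at the reactant end of the path. The calculation gives a barrier in electronic energy above the minimum at the reactant end of the path at ωB97M-V/def2-TZVP//B3LYP-D3(BJ)/def2-SVP in the gas phase that comes to 62.1 kcal/mol. The blind forecast of 38.0 kcal/mol for the barrier in electronic energy above the minimum at the reactant end of the path at ωB97M-V/def2-TZVP//B3LYP-D3(BJ)/def2-SVP in the gas phase came out 24.1 kcal/mol too low.

Next come the two carbon-oxygen bonds. The reactant has C7-O8 measuring 1.44 Å at the reactant end of the path. The optimised saddle point then has C7-O8 measuring 2.32 Å at the transition state. The forecast of 2.05 Å for C7-O8 came out 0.27 Å too short. The new bond ends with C9-O8 measuring 1.43 Å at the product end of the path, and the computed saddle point has C9-O8 measuring 2.24 Å at the transition state. The forecast of 2.12 Å for C9-O8 came out 0.12 Å too short, which counts as a hit. The guess that C7-O8 would be slightly shorter than C9-O8 does not hold: C7-O8 is the longer of the two at the transition state.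

The motion across the saddle point comes next, with a single imaginary frequency of 434i cm-1. Of the stretching of the two forming and breaking bonds in the imaginary mode, C9-O8 makes up 73%. The path runs in one stage.

For the electrons, the charges are IAO charges and the bond orders are of Wiberg's kind, in the IAO basis, at B3LYP-D3(BJ)/def2-SVP. The calculation finds C9-O8 with a bond order of 0.33 at the transition state and C7-O8 with a bond order of 0.27. The carbon skeleton shows C9-C3 with a bond order of 1.57 and C3-C7 with a bond order of 1.25. The oxygen carries a charge of -0.56 e on O8 at the reactant end of the path, beside a charge of -0.81 e on O8 at the transition state. The methylene end carries a charge of -0.39 e on C9 at the reactant end of the path, beside a charge of -0.17 e on C9 at the transition state.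

That leaves the progress of the two bonds. C7-O8 has covered 72% of the way to its product bond order, and C9-O8 has covered 34% of the way to its product bond order. The two forming and breaking bonds have made 53% of their change in bond order on average, with a synchronicity of 0.64 at the transition state. On the look of the transition state, the blind forecast that the transition state would be central holds: the transition state is central.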